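What happens to the bonds when the two molecules of `C=CC[N+:1](=[CH2:9])[O-:3].c1cncc([C:8]#[CH:4])c1>>C=CC[N:1]1[CH2:9][C:8](c2cccnc2)=[CH:4][O:3]1` combine? As drawn, from left to right, this step is a 1,3-dipolar cycloaddition of a nitrone to an alkyne. Two bonds have to be made, C9-C8 and O3-C4, and none is drawn as breaking. C9-N1 drops to a single bond, and C8-C4 drops to a double bond. One molecule, `C=CC[N+:1](=[CH2:9])[O-:3]`, is the nitrone: N1 carries a formal positive charge, an allyl group and a double bond to the methylene carbon C9, while O3, singly bonded to N1, carries a formal negative charge. The other, `[CH:4]#[C:8]c1cccnc1`, is a terminal alkyne with a triple bond between C8 and C4. C4 bears one hydrogen, and C8 bears a pyridine ring, attached at the ring carbon meta to the ring nitrogen. The product, `C=CC[N:1]1[CH2:9][C:8](c2cccnc2)=[CH:4][O:3]1`, is a neutral molecule with no formal charge on N1 or O3. Its five-membered ring contains N1, C9, C8, C4 and O3. There, N1 has three single bonds, to the allyl group, C9 and O3. C9 is a methylene carbon lying between N1 and C8, and C4, still bearing its hydrogen, is the alkene carbon bonded to O3. The energies are electronic, in the gas phase; both levels are run on one set of geometries, from B3LYP-D3(BJ)/def2-SVP; by reaction energy is meant the difference between the separate, relaxed molecules of the two sides. The reaction energy of this step is -49.1 kcal/mol at M06-2X/def2-TZVP, -50.9 kcal/mol at ωB97M-V/def2-TZVP; the shift is -1.8 kcal/mol. For this class (416 counted steps), the median shift is -2.8 kcal/mol and eight of ten fall between -3.7 kcal/mol and -1.9 kcal/mol; this step is among those counted and lies over that span. With a further step of this class in hand, take 2.8 kcal/mol off its reaction energy at M06-2X/def2-TZVP to estimate the one at ωB97M-V/def2-TZVP, give or take 0.9 kcal/mol, as far as that span reaches from the median; the margin tells how well the one level can stand in for the other in this class, not how accurate either is. This step by the rule: -49.1 kcal/mol less 2.8 kcal/mol comes to -51.9 kcal/mol; the calculation at ωB97M-V/def2-TZVP has -50.9 kcal/mol, 1.0 kcal/mol away, outside the margin.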